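The question asks how high the barrier of the following step is at each of three levels of theory, and how far the number differs from level to level for this one saddle point.

The step is `CCC[CH2:8][OH:9].C[C@H](F)[CH:4]=[O:7]>>CCC[CH:8]=[O:9].C[C@H](F)[CH2:4][OH:7]`. In the alcohol on the left, C8 carries a propyl chain, H8, another hydrogen and the oxygen O9, and O9 carries H9. In its partner, C4 carries one hydrogen and is double-bonded to O7. The carbon next to C4 bears a fluorine, a methyl group and a hydrogen, and it takes no part in the bond changes as drawn.

Comparing the two sides, H8-C8 breaks and H8-C4 forms. O9-H9 breaks and H9-O7 forms. As drawn, C8-O9 rises to a double bond and C4-O7 drops to a single bond.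

The step drawn here, read from left to right, is an uncatalysed transfer of two hydrogens from an alcohol to a carbonyl group.

The saddle point and the minima on both sides were optimised at B3LYP-D3(BJ)/def2-SVP. The two other levels, B3LYP/def2-SVP and PBE0-D3(BJ)/def2-SVP, are single points on those structures. What does going to each of them do to the barrier? How high is the barrier at each of the three levels? What is the reaction energy at each?

Energies are given in electronic energy at B3LYP-D3(BJ)/def2-SVP in the gas phase and a barrier is counted from the separated molecules, unless something else is named.

Take the shifts before the barriers. The first other level differs from the geometry's own level by the dispersion term. The calculation finds that at B3LYP-D3(BJ)/def2-SVP, in electronic energy, the D3(BJ) dispersion term lowers the barrier, counted from the separated molecules, by 4.6 kcal/mol. The second other level keeps the basis set and the dispersion term and carries another functional name. For this one, from B3LYP-D3(BJ)/def2-SVP to PBE0-D3(BJ)/def2-SVP//B3LYP-D3(BJ)/def2-SVP the barrier, counted from the separated molecules, falls by 2.4 kcal/mol; both barriers are in electronic energy in the gas phase.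

Now the barriers themselves, in the same order of levels. As computed, level after level on the same structures (the saddle point and the minima on both sides, from B3LYP-D3(BJ)/def2-SVP), the barrier in electronic energy above the separated molecules in the gas phase reads 16.4 kcal/mol at B3LYP-D3(BJ)/def2-SVP, 21.0 kcal/mol at B3LYP/def2-SVP and 14.0 kcal/mol at PBE0-D3(BJ)/def2-SVP.

The remaining question concerns the two ends of the step, the relaxed molecules on the left and those on the right. The geometry's own level gives a reaction energy of -5.5 kcal/mol in electronic energy between the separate, relaxed molecules of the two sides at B3LYP-D3(BJ)/def2-SVP in the gas phase. Next in the same order stands a reaction energy of -5.5 kcal/mol in electronic energy between the separate, relaxed molecules of the two sides at B3LYP/def2-SVP//B3LYP-D3(BJ)/def2-SVP in the gas phase. The third value is a reaction energy of -5.7 kcal/mol in electronic energy between the separate, relaxed molecules of the two sides at PBE0-D3(BJ)/def2-SVP//B3LYP-D3(BJ)/def2-SVP in the gas phase. Outside that comparison, ωB97M-V/def2-TZVP, which benchmarks usually find more accurate, gives this step a barrier of 24.9 kcal/mol on the same geometries.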